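Before any number, what do the drawn structures show? The step is `OC(=O)c1ccc(cc1)CNC(=O)[C@@H]1[C@@H]2C[C@@H](CC2)[CH:7]1.C(#N)[CH:1]=[CH2:3]>>C(NC([C@@H]1[C@H]2CC[C@H](C2)[C@@H:7]1[CH2:3][CH:1]C#N)=O)c1ccc(C(O)=O)cc1`. In the substrate, C7 is a ring carbon of the bicyclic skeleton that bears one hydrogen and the unpaired electron. The ring carbon next to it carries the amide group, whose nitrogen bears a benzyl group with a carboxylic acid on its ring. In the acrylonitrile, C3 is the bare methylene end of the alkene, and C1 carries the cyano group. Which bonds change? C7-C3 forms, C3-C1 turns into a single bond, and nothing is drawn as breaking.

The drawing shows an attack of a carbon radical on an alkene bearing an acceptor group.

What could be said before computing anything? The forecaster expected a reactive, nucleophilic radical at C7. The forecaster reasoned that polar charge transfer from the radical into the electron-poor alkene should lower the barrier. The forecaster also reasoned that tightening of the soft modes between the partners should add to the free energy. It argued that a clearly exothermic step should have an early transition state with a long forming bond.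

Those are arguments, so what has to be known first? How long is the forming bond at the saddle point, and how long in the product? The optimised structures have a C7-C3 distance of 2.31 Å at the saddle and a C7-C3 distance of 1.55 Å at the path's product end.

The blind guess of 2.30 Å for C7-C3 at the saddle point turned out 0.01 Å too short.

And the alkene bond? For C3-C1 the optimised structures have C3-C1 of length 1.33 Å at the path's start, a C3-C1 distance of 1.35 Å in the transition state and a C3-C1 distance of 1.49 Å at the product end of the path.

What remains is the energy, and a sceptic wants to know its terms. The setting is this: numbers mean gas-phase free energy (298 K, 1 atm, low modes treated after Grimme), counted from the two partners' complex. Both energies and geometries were produced by OrbMol v2 (a neural network potential).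

How high, then, is the climb? This step has a barrier that comes to 6.1 kcal/mol. The start is one located arrangement of the partners, in one conformer, which need not be the lowest.

The blind guess of 8.0 kcal/mol for the barrier ended up 1.9 kcal/mol too high.

Where does the step finish? The calculation closes the account with a -22.7 kcal/mol reaction energy between the two end minima. The potential approximates ωB97M-V with def2-TZVPD.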